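Start with the drawing and the groups around the reacting atoms: `C[C:4]1=[C:6](C(F)(F)F)[C:9](=[O:10])[C:3](=[O:2])[N:7]1C>>C/[C:4]([C:6](C(F)(F)F)=[C:9]=[O:10])=[N:7]\C.[C-:3]#[O+:2]`. As drawn, from left to right, this step is a loss of carbon monoxide from a pyrrole-2,3-dione to an imidoylketene. The starting material `C[C:4]1=[C:6](C(F)(F)F)[C:9](=[O:10])[C:3](=[O:2])[N:7]1C` is a five-membered ring of one nitrogen and four carbons. N7 carries a methyl group and is bonded to two ring carbons, C3 and C4. C3 is an amide carbonyl carbon bearing O2, and its other neighbour is C9, a ketone carbon bearing O10. C4 carries a methyl group and is double-bonded to C6, which carries the trifluoromethyl group and is bonded to C9. Two bonds break, N7-C3 and C3-C9, and both are bonds to C3. C3 leaves with O2 as carbon monoxide, `[C-:3]#[O+:2]`, in which C3-O2 is drawn as a triple bond. In the other product, `C/[N:7]=[C:4](\C)[C:6](=[C:9]=[O:10])C(F)(F)F`, N7-C4 rises to a double bond, C6-C4 drops to a single bond, and C9-C6 rises to a double bond. C9 ends up with two double bonds, to C6 and O10, as the ketene end of an open chain, and C4 is the carbon of an imine. The structures are the gas-phase ones throughout, and a solvent model is laid on them in single-point calculations; the zero of every barrier is the reactant at its lowest located minimum; the barriers told here are electronic energies, all at B3LYP-D3(BJ)/def2-SVP. This step's barrier stands at 48.4 kcal/mol in the gas phase and at 55.5 kcal/mol in a conductor-like polarizable continuum model of acetonitrile, a shift of +7.1 kcal/mol with the change of medium. In the class as counted, 245 steps, the shifts centre on a median of +5.1 kcal/mol, with eight of ten inside +4.0 kcal/mol to +6.0 kcal/mol; this step belongs to those counted and lies above that span. Where a further step of this class comes in, the barrier in the conductor-like model of acetonitrile is estimated as the one in the gas phase plus 5.1 kcal/mol, plus or minus 1.1 kcal/mol, the farthest that the span runs from its median; such a margin leaves the continuum model's own error aside. On the present step 48.4 kcal/mol plus 5.1 kcal/mol comes out at 53.5 kcal/mol; the barrier computed in the conductor-like model of acetonitrile is 55.5 kcal/mol; the gap, 2.0 kcal/mol, lies outside the margin; the barrier in the gas phase, left as it is, lies 7.1 kcal/mol from the value computed in the conductor-like model of acetonitrile.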